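I start with what is drawn. One partner is carbon monoxide, `[C-:6]#[O+:8]`, with C6 carrying the formal negative charge and O8 the positive one. The other is `O=[C:9](CO)[NH:4]O`. Its carbonyl carbon C9 holds a hydroxymethyl group on one side and N4 on the other. N4 carries a hydrogen and a hydroxyl group.

Now the product, `O=[C:9](CO)[C:6](=[O:8])[NH:4]O`. C6 sits between C9 and N4. So the carbon monoxide carbon has gone into the amide bond. I write down the changes. C9-C6 forms. N4-C6 forms. N4-C9 breaks. O8 stays on C6 and ends as a carbonyl oxygen.

At the saddle point C6, C9 and N4 make a three-membered ring of reacting atoms. C6-O8 lies outside that ring.

The question is the cost. How high is the barrier for pushing C6 into this bond? And how far does the number differ from one level of theory to the next, when the structures are kept as optimised?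

I fix the convention before any number: unless something else is named, an energy here is an electronic energy at B3LYP-D3(BJ)/def2-SVP in the gas phase, and a barrier is counted from the separated molecules.

I begin with the geometry's own level, where the insertion has a 49.4 kcal/mol barrier in electronic energy above the separated molecules at B3LYP-D3(BJ)/def2-SVP in the gas phase.

Next I take away the dispersion term and keep the basis set, and the single points yield a 52.6 kcal/mol barrier in electronic energy above the separated molecules at B3LYP/def2-SVP//B3LYP-D3(BJ)/def2-SVP in the gas phase. Against the starting value, going from B3LYP-D3(BJ)/def2-SVP to B3LYP/def2-SVP//B3LYP-D3(BJ)/def2-SVP, in electronic energy in the gas phase, raises the barrier, counted from the separated molecules, by 3.2 kcal/mol.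

Then I move on to the two levels with the triple-zeta basis set. What does each say for the same saddle point? One of them puts the step at a 57.0 kcal/mol barrier in electronic energy above the separated molecules at M06-2X/def2-TZVP//B3LYP-D3(BJ)/def2-SVP in the gas phase. As a shift, going from B3LYP-D3(BJ)/def2-SVP to M06-2X/def2-TZVP//B3LYP-D3(BJ)/def2-SVP, in electronic energy in the gas phase, raises the barrier, counted from the separated molecules, by 7.6 kcal/mol.

The remaining level assigns the insertion a 57.1 kcal/mol barrier in electronic energy above the separated molecules at ωB97M-V/def2-TZVP//B3LYP-D3(BJ)/def2-SVP in the gas phase. I close the comparison with its shift: going from B3LYP-D3(BJ)/def2-SVP to ωB97M-V/def2-TZVP//B3LYP-D3(BJ)/def2-SVP, in electronic energy in the gas phase, raises the barrier, counted from the separated molecules, by 7.7 kcal/mol.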